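`F/[CH:9]=[CH:7]/[CH:3]=[CH2:5].C1CC1[CH:4]=[O:2]`

Bonds first. C9-C4 forms. C5-O2 forms. Those are the two new bonds, and nothing is drawn as breaking outright.

Now the partners. The diene is `F/[CH:9]=[CH:7]/[CH:3]=[CH2:5]`, with fluorine on C9 and a plain methylene end at C5. The aldehyde is `C1CC1[CH:4]=[O:2]`, with a cyclopropyl group on C4. I join the fluorinated end to the carbonyl carbon, and the methylene end to the oxygen.

What happens to the double bonds? C9-C7 drops to a single bond. C3-C5 drops to a single bond. C4-O2 drops to a single bond. C7-C3 rises to a double bond. I check this against the product, `F[C@H:9]1[CH:7]=[CH:3][CH2:5][O:2][C@@H:4]1C1CC1`. It is a ring with five carbons and one oxygen, and the remaining double bond lies between C7 and C3. Good.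

At the saddle point the reacting atoms form a ring of six atoms, and the approach is exo. I commit to that one saddle point.

Now the question. How high is the barrier? And does one saddle point give one number, or several? I need a convention before I quote anything: what follows is electronic energy at ωB97M-V/def2-TZVP on geometries from B3LYP-D3(BJ)/def2-SVP in the gas phase wherever nothing else is named, with each barrier counted from the separated molecules.

Under that convention I take a 29.0 kcal/mol barrier in electronic energy above the separated molecules at ωB97M-V/def2-TZVP//B3LYP-D3(BJ)/def2-SVP in the gas phase.

What do other levels say on the very same geometries? Side by side: keeping the structures of the saddle point and of the minima on both sides as B3LYP-D3(BJ)/def2-SVP gave them, the barrier in electronic energy above the separated molecules in the gas phase is 23.4 kcal/mol at B3LYP-D3(BJ)/def2-SVP, 30.1 kcal/mol at B3LYP/6-31G(d), 30.6 kcal/mol at ωB97X-D/def2-TZVP and 29.0 kcal/mol at ωB97M-V/def2-TZVP.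

Next I take each shift against the geometry's own level. For the first, set against B3LYP-D3(BJ)/def2-SVP, B3LYP/6-31G(d)//B3LYP-D3(BJ)/def2-SVP raises the barrier, counted from the separated molecules, by 6.7 kcal/mol, both in electronic energy in the gas phase.

For the other, set against B3LYP-D3(BJ)/def2-SVP, ωB97X-D/def2-TZVP//B3LYP-D3(BJ)/def2-SVP raises the barrier, counted from the separated molecules, by 7.2 kcal/mol, both in electronic energy in the gas phase.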